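`O=[C:4]([CH:6]=[N+:8]=[N-:9])[CH2:5]C1OCCO1>>[N:9]#[N:8].O=[C:4]=[CH:6][CH2:5]C1OCCO1`

`CCO[CH2:5][C:4](=O)[CH:6]=[N+:8]=[N-:9]>>CCO[CH2:5][CH:6]=[C:4]=O.[N:8]#[N:9]`

The two reactions drawn here belong to one class: read from left to right, each is a Wolff rearrangement.

The single change between the two structures is the group on C5. The 1,3-dioxolan-2-yl member carries there a five-membered ring of two oxygens and three carbons, bound to C5 through the ring carbon that stands between the two oxygens. The ethoxy member carries an ethyl group bound to C5 through an oxygen atom. The rest of the two reactants is the same. Each is a diazo ketone: the methylene carbon C5 is bonded to the carbonyl carbon C4, and C4 to the diazo carbon C6, which bears one hydrogen and the N8-N9 unit. In both members the bond C5-C6 forms, while C5-C4 and C6-N8 break. C4-C6 rises to a double bond, and N8-N9 to a triple bond. The varied group sits on an atom that changes its partners: C5 is bound to C4 in the reactant and to C6 in the product, and the group stays attached to it. The products of each reaction are dinitrogen, made up of N8 and N9, and a ketene in which C4 carries the oxygen and is doubly bonded to C6, with C5 and its group on C6.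

One set of geometries, from the gas phase, serves both media; the kind of energy and the level stay the same throughout: electronic energy, at B3LYP-D3(BJ)/def2-SVP; at 1.0 kcal/mol or less a gap counts as too close to call; both members' barriers are counted from the reactant at its lowest located minimum.

In the gas phase one finds a barrier of 44.4 kcal/mol for the 1,3-dioxolan-2-yl member and of 45.1 kcal/mol for the ethoxy member, a gap of 0.7 kcal/mol: too close to call.

The barriers in a conductor-like polarizable continuum model of acetonitrile are 44.0 kcal/mol for the 1,3-dioxolan-2-yl member and 45.2 kcal/mol for the ethoxy member: the 1,3-dioxolan-2-yl member has the lower barrier, by 1.2 kcal/mol.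

Set against the gas phase, the conductor-like model of acetonitrile moves the 1,3-dioxolan-2-yl member's barrier by -0.4 kcal/mol and the ethoxy member's by +0.1 kcal/mol: the gap (the ethoxy member's barrier less the 1,3-dioxolan-2-yl member's) goes from +0.7 kcal/mol to +1.2 kcal/mol and so moves by 0.5 kcal/mol.

Taking the counted pairs of the class together, 65 pairs of 69 reactions, the sizes of the moves have these medians: 0.5 kcal/mol for a barrier, 0.3 kcal/mol for a gap; for eight of ten gaps the move is 0.7 kcal/mol or less; taken over the 24 pairs whose gap is called in the gas phase: the same order in the conductor-like model of acetonitrile in 19, the other order in none, too close to call in 5; this pair is among those counted.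

Where a further pair of the class comes in, take the gap in the gas phase as the estimate of the gap in the conductor-like model of acetonitrile, usually to within 0.7 kcal/mol; a single barrier moves further, though by less than twice as much: 0.5 kcal/mol in the median against 0.3 kcal/mol; these numbers are on the change of medium alone, not on how true the continuum model is.

Here the gap moves by 0.5 kcal/mol, which is within the allowance of 0.7 kcal/mol; the order of the two is too close to call in the gas phase and called in the conductor-like model of acetonitrile, with the 1,3-dioxolan-2-yl member the lower.

How often such an estimate holds was counted on some computed cases of the class; for further cases it may hold less often.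

Outside that comparison, on the same geometries, the more reliable ωB97M-V/def2-TZVP gives gas-phase barriers of 32.4 kcal/mol for the 1,3-dioxolan-2-yl member and 38.3 kcal/mol for the ethoxy member. By those values the 1,3-dioxolan-2-yl member has the lower barrier.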